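Start with what sits on the atoms that react. In `CC(C)(C)[CH:9]=[C:4]=O`, C9 carries a tert-butyl group and one hydrogen, and it is double-bonded to C4, the central carbon of the ketene, which holds the oxygen. In `BrC=[C:2]=[O:1]`, C2 is the central carbon of the other ketene and O1 is its oxygen. Next to C2 stands an unlabelled carbon bearing a bromine and a hydrogen. So one reacting carbon has the tert-butyl group directly on it, while the bromine is one atom away from C2. C4 and O1 have no substituent beyond the atoms already named.

The whole step as drawn: `CC(C)(C)[CH:9]=[C:4]=O.BrC=[C:2]=[O:1]>>CC(C)(C)[C@H:9]1[C:4](=O)[O:1]/[C:2]1=C/Br`.

As drawn, from left to right, this step is a [2+2] cycloaddition of two ketenes to a 4-alkylidene beta-lactone (the diketene type).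

Now the account, bond by bond. Two bonds form, C9-C2 and C4-O1. The first joins a carbon of one partner to a carbon of the other, and the second joins a carbon of the first partner to the oxygen of the second. Each partner gives up one of its two double bonds. In the tert-butyl ketene, C9-C4 drops to a single bond. In the bromo ketene, C2-O1 drops to a single bond. The remaining double bonds stay as drawn: the carbon-oxygen double bond on C4 and the carbon-carbon double bond from C2 to the bromine-bearing carbon.

No atom leaves, so the product holds every atom of both partners, and its skeleton contains a four-membered ring. Going round that ring from the labelled atoms: C9, C4, O1, C2, and back to C9. C4 is now the lactone carbonyl carbon, with O1 as the ring oxygen beside it. C2 carries the exocyclic double bond to the bromine-bearing carbon. C9 keeps its tert-butyl group and its hydrogen and now has four different neighbours, and the product is drawn with a defined configuration there and a defined arrangement about the exocyclic double bond.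

Counted from the complex of the two partners, the energies are electronic, at B3LYP-D3(BJ)/def2-SVP in the gas phase; how far a bond has come is measured by the share made of its change in Wiberg bond order from end to end of the path. This step's barrier is 22.6 kcal/mol and its reaction energy -29.1 kcal/mol. At the saddle point C9-C2 measures 1.88 Å (bond order 0.52) and C4-O1 measures 2.31 Å (bond order 0.13). 33%: so far, on the mean, the two forming bonds have come at the saddle point; over 251 steps of the class, computed alike, the median is 33%, and the middle eight tenths run from 26% to 44%: this step lies inside that span. Cut in two at their median reaction energy, -30.8 kcal/mol, these steps part so: the more downhill half has its saddle points at a median of 28%, the other half at 39%: in this class the bonds have come less far at the saddle points of the more downhill steps; this step is of the less downhill half. Its class beside two others computed alike, in the order of their median reaction energies; each gives that median and the median of how far the bonds have come at the saddle points: 120 steps of the kind a 1,3-dipolar cycloaddition of an azomethine imine to an alkene: -37.5 kcal/mol, 31%; this step's own class, 251 steps: -30.8 kcal/mol, 33%; 284 steps of the kind a four-electron ring opening of a 1-azetine: -6.2 kcal/mol, 46%. Over the steps of this step's class the bond in C9-C2's place is the further along at the saddle point in 97 of every 100, the one in C4-O1's place in 0; in 3 the two are level or no call can be made; in this step C9-C2 is the further along. Eight of ten or more of the steps of this step's class keep within 11 points of its median; allow for as much on a next step of the class; less far the more downhill that next step is.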